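Take the ring `O=c1[cH:5][c:1](-c2ccccc2)[cH:7][cH:3]o1`. C3 stands next to the ring oxygen, C5 stands next to the carbonyl carbon, and the phenyl group sits on C1, between C5 and C7. C3 and C5 each carry a hydrogen. In one member the partner is the alkyne `[CH:8]#[C:2]SC`, with a methylthio group on C2 and a hydrogen on C8. In the other member it is plain acetylene, `C#C`, with a hydrogen on each carbon. The methylthio member is drawn like this: `O=c1o[cH:3][cH:7][c:1](-c2ccccc2)[cH:5]1.CS[C:2]#[CH:8]>>CS[C:2]1=[CH:8][C@H:3]2OC(=O)[C@@H:5]1[C:1](c1ccccc1)=[CH:7]2`. Two bonds form, C5-C2 and C3-C8. In the drawn product the ring oxygen and the carbonyl make a bridge between C3 and C5, C1-C7 is a double bond, and C2 and C8 stay joined by a double bond. The one change sits on C2 itself, an atom that gains a bond, and the phenyl group is the same in both members.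

The forecaster reasoned that the lactone would pull electron density out of the alkyne, so that the barrier should depend mainly on how well the alkyne can give density away. The forecaster thought that the sulfur lone pair would conjugate with the triple bond and raise the filled orbital of the alkyne. It expected the gain to be limited because sulfur should be a weaker conjugative donor than a first-row heteroatom. It judged that the extra group at a forming bond would cost something, and that the sulfur could rotate away to keep that cost small. The forecaster concluded that the methylthio alkyne would have the lower barrier, and that the gap would be real but limited.

Unless something else is named, an energy here is an electronic energy at ωB97M-V/def2-TZVP on geometries from B3LYP-D3(BJ)/def2-SVP in the gas phase, and a barrier is counted from the separated molecules. The blind forecast that the methylthio member would have the lower barrier holds: the barrier in electronic energy above the separated molecules at ωB97M-V/def2-TZVP//B3LYP-D3(BJ)/def2-SVP in the gas phase for the methylthio member, 21.3 kcal/mol, is lower than that for the hydrogen member, 23.1 kcal/mol. On the size of the gap, the blind forecast of 2.0 kcal/mol for the gap by which the methylthio member would lie below the other, both barriers taken in electronic energy above the separated molecules at ωB97M-V/def2-TZVP//B3LYP-D3(BJ)/def2-SVP in the gas phase, came out 0.2 kcal/mol too large, which counts as a hit. Swapping the hydrogen on C2 for the methylthio group, the calculation finds that the barrier in electronic energy above the separated molecules at ωB97M-V/def2-TZVP//B3LYP-D3(BJ)/def2-SVP in the gas phase of the methylthio member lies 1.8 kcal/mol below that of the hydrogen member. A second pair of barriers comes from the geometry calculations themselves: the barrier in electronic energy above the separated molecules at B3LYP-D3(BJ)/def2-SVP in the gas phase for the methylthio member, 16.5 kcal/mol, is lower than that for the hydrogen member, 18.9 kcal/mol.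

Now the transition states. Charges are IAO charges and bond orders are Wiberg bond orders in the IAO basis, at B3LYP-D3(BJ)/def2-SVP. The transition state is early in both members. The two members are about the same in the mean share of their change in bond order that the two forming bonds have made, the charge on C5, the charge on C3 and the charge on C2, all at the transition state. The two forming bonds come next, C5-C2 at the carbon that carries the group and C3-C8 at the other end of the alkyne. At the transition state of the hydrogen member, C3-C8 and C5-C2 are about equally far along. On how evenly the two bonds change, the synchronicity at the transition state of the hydrogen member, 1.00, is larger than that at the transition state of the methylthio member, 0.80.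

The step ends in `CS[C:2]1=[CH:8][C@@H:3]2[CH:7]=[C:1](c3ccccc3)[C@H:5]1C(=O)O2` for the methylthio member and in `O=C1O[C@H:3]2[CH:8]=[CH:2][C@@H:5]1[C:1](c1ccccc1)=[CH:7]2` for the hydrogen member, and the reaction energy in electronic energy between the separate, relaxed molecules of the two sides at ωB97M-V/def2-TZVP//B3LYP-D3(BJ)/def2-SVP in the gas phase for the hydrogen member, -40.1 kcal/mol, is higher than that for the methylthio member, -42.3 kcal/mol. At C8, the alkyne carbon with a hydrogen in both members, the charge on C8 at the transition state of the methylthio member, -0.26 e, is more negative than that at the transition state of the hydrogen member, -0.20 e.

How do the barrier and the charge on C8 go together in this pair?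

In this pair the lower barrier in electronic energy above the separated molecules at ωB97M-V/def2-TZVP//B3LYP-D3(BJ)/def2-SVP in the gas phase goes with the more negative charge on C8 at the transition state.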